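In `FC(F)(F)[C:3]1=[C:4](Br)[C@@H:2]2CC[C@H:1]1[C:6]2=[O:9]>>[O+:9]#[C-:6].FC(F)(F)[C:3]1=[CH:1]CC[CH:2]=[C:4]1Br`, a trifluoromethyl group sits on C3 and a bromine atom on C4, the two carbons of the ring double bond, and the carbonyl carbon C6 is bonded to neither of them. The step drawn here, read from left to right, is a cheletropic loss of carbon monoxide from a cyclic ketone to a diene. The ketone is bicyclic. It contains a six-membered carbocycle, and a one-carbon carbonyl bridge spans that ring. Counted through the bridge, each of the other two rings of the ketone is five-membered. C1 and C2 are the bridgeheads. Each bears one hydrogen and is bonded to C6, to a methylene group of the two-carbon bridge and to one alkene carbon: C1 to C3, and C2 to C4. C1 therefore stands next to the carbon with the trifluoromethyl group, and C2 next to the carbon with the bromine atom. C6 bears O9 and the two bridgeheads, and nothing else. The two methylene groups are bonded to each other, and no bond to them changes. Two bonds break: C2-C6 and C1-C6. No bond forms between atoms that are unbonded in the ketone. C6-O9 is drawn as a double bond in the ketone and as a triple bond in carbon monoxide, with a formal negative charge on C6 and a formal positive charge on O9. In the ring, C2-C4 rises to a double bond, C3-C1 rises to a double bond, and C4-C3 drops to a single bond. The product `FC(F)(F)[C:3]1=[CH:1]CC[CH:2]=[C:4]1Br` is a monocyclic diene: C1 and C2 are now alkene carbons that each bear one hydrogen, C3 bears the trifluoromethyl group, and C4 bears the bromine atom. Barriers from the reactant at its lowest located minimum, in electronic energy, in the gas phase, on geometries optimised at B3LYP-D3(BJ)/def2-SVP. From B3LYP/def2-SVP to B3LYP-D3(BJ)/def2-SVP this step's barrier goes from 35.5 kcal/mol to 34.8 kcal/mol: by -0.7 kcal/mol. The class's own record, 378 steps computed alike: a median move of -1.1 kcal/mol, eight of ten from -1.8 kcal/mol to -0.6 kcal/mol: this step lies inside that span. The barrier at B3LYP/def2-SVP with the class's median added came within 0.7 kcal/mol of the barrier at B3LYP-D3(BJ)/def2-SVP in eight of ten or more of these steps: allow for as much on a next step of the class. Tried on this step: 34.4 kcal/mol expected, 34.8 kcal/mol found at B3LYP-D3(BJ)/def2-SVP: off by 0.4 kcal/mol, inside the allowance.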